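`O=[N+]([O-])c1cccc([C:4]2=[C:3](C(F)(F)F)[CH2:1][C:2](=[O:9])[CH2:8]2)c1>>[O+:9]#[C-:2].O=[N+]([O-])c1cccc([C:4](=[CH2:8])[C:3](C(F)(F)F)=[CH2:1])c1`

`FC(F)(F)[C:3]1=[C:4](c2ncco2)[CH2:8][C:2](=[O:9])[CH2:1]1>>[O+:9]#[C-:2].FC(F)(F)[C:3]([C:4](c1ncco1)=[CH2:8])=[CH2:1]`

Each of the two reactions drawn here, read from left to right, is a cheletropic loss of carbon monoxide from a cyclic ketone to a diene.

In the 3-nitrophenyl member and the oxazol-2-yl member alike, the reactant is a ketone built on a five-membered carbon ring that also holds one carbon-carbon double bond. Ring map: the carbonyl carbon C2 bears O9 and sits between the methylene carbons C1 and C8; C1 is joined to C3, C8 is joined to C4, and C3 and C4 share the ring double bond. C3 carries a trifluoromethyl group in both.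

Two bonds break, C8-C2 and C1-C2, both at the carbonyl carbon, and no bond forms between atoms that start apart. C2 leaves with O9 as carbon monoxide; C2-O9 is a double bond in the ketone and the triple bond of that product. C8, C4, C3 and C1 stay behind as an open chain: C8-C4 rises to a double bond, C3-C1 rises to a double bond, and C4-C3 drops to a single bond. The second product is a diene with methylene ends at C8 and C1.

The one change from member to member is the group on C4. It is a phenyl ring with a nitro group meta to the link in the 3-nitrophenyl member, and a five-membered ring holding oxygen and nitrogen, joined through the carbon between them, in the oxazol-2-yl member. C4 neither gains nor loses a neighbour, and it is bonded to C8, an atom that loses its bond to C2: the group stands next to a breaking bond's end, and it stays on C4 in the diene.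

The barriers are told in electronic energy, all of them at B3LYP-D3(BJ)/def2-SVP; either member's barrier starts from the reactant at its lowest located minimum; the energies in both media rest on the geometries optimised in the gas phase; a gap is called only where it is larger than 1.0 kcal/mol.

The 3-nitrophenyl member's barrier stands at 54.9 kcal/mol and the oxazol-2-yl member's at 56.0 kcal/mol in the gas phase: the 3-nitrophenyl member has the lower one, by 1.1 kcal/mol.

In a conductor-like polarizable continuum model of acetonitrile the calculation gives 57.1 kcal/mol for the 3-nitrophenyl member and 58.1 kcal/mol for the oxazol-2-yl member; the gap, 1.0 kcal/mol, is too close to call.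

The change from the gas phase to the conductor-like model of acetonitrile moves the 3-nitrophenyl member's barrier by +2.2 kcal/mol and the oxazol-2-yl member's by +2.1 kcal/mol; with its sign, as the oxazol-2-yl member's barrier less the 3-nitrophenyl member's, the gap reads +1.1 kcal/mol and then +1.0 kcal/mol: a move of 0.1 kcal/mol.

For the 320 pairs counted in this class, which 264 reactions make up, a single barrier moves by a median of 2.0 kcal/mol, the gap of a pair by a median of 0.3 kcal/mol, signs left aside; eight of ten gaps keep within 0.6 kcal/mol; among the 131 pairs with a called gap in the gas phase the order is the same in the conductor-like model of acetonitrile for 116, the other way round for none and too close to call for 15; this pair is one of those counted.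

If a further pair of this class is in question, the estimate of the gap in the conductor-like model of acetonitrile is the gap in the gas phase, to within 0.6 kcal/mol in eight cases of ten; a single barrier is another matter: its median move, 2.0 kcal/mol, is at least twice the gap's, 0.3 kcal/mol; what is counted is how the change of medium carries through a pair, not the error of the continuum model.

This pair's gap moves by 0.1 kcal/mol, within the 0.6 kcal/mol that eight of ten keep; and the order that is called in the gas phase cannot be called in the conductor-like model of acetonitrile.

How often such an estimate holds was counted on some computed cases of the class; for further cases it may hold less often.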